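The question: what barrier, what lengths of the two forming bonds and what kind of transition state belong to the step `CO[c:7]1[cH:9][cH:5]o[cH:1]1.Fc1cc(F)cc(C[CH:3]=[O:4])c1>>CO[C:7]1=[CH:9][C@@H:5]2O[C@H:1]1[C@H:3](Cc1cc(F)cc(F)c1)[O:4]2`?

The forecaster could see the structures, the bonds that change, the level, the medium and what was asked; it could see no number of the calculation. As drawn, from left to right, this step is a hetero-Diels-Alder reaction of a diene with a heterodienophile. Partner A is `CO[c:7]1[cH:9][cH:5]o[cH:1]1`, which bears C1, C5, C7 and C9, and partner B is `[O:4]=[CH:3]Cc1cc(F)cc(F)c1`, which bears C3 and O4.

Start with the drawn structures. Partner A is a five-membered ring with one ring oxygen, and C1 and C5 are the two carbons bonded to that oxygen. The methoxy group stands on C7, which is bonded to C1 and to C9. In partner B, C3 is the carbonyl carbon and O4 its oxygen, and C3 also bears a methylene group that leads to the difluorophenyl ring. Two new bonds must form, C1-C3 and C5-O4. C3-O4 drops to a single bond, and C7-C9 rises to a double bond. The six atoms C1, C7, C9, C5, O4 and C3 make up the reacting ring, in an endo arrangement.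

The forecaster reasoned that the methoxy group would push electron density toward C1. It reasoned that C3 would be the electrophilic end of partner B. C1 and C3 should therefore approach each other closely, and the C5-O4 bond should trail. The carbon-oxygen distance should stay notably the longer of the two. One bond advanced and the other only beginning should place the transition state midway between reactants and product. For the barrier, the forecaster thought the unactivated aliphatic aldehyde a poor dienophile. It reasoned that the ring would have to give up aromatic stabilization, and it expected the methoxy group to help against this only in part. It guessed its figure for the barrier on these two counts.

Now for the calculation. The setting, unless another is named: electronic energy, B3LYP-D3(BJ)/def2-SVP, the gas phase, with a barrier measured from the separated molecules. The saddle point carries a single imaginary frequency of 404i cm-1, and the path has a single stage. To reach that saddle point the two molecules face a 12.7 kcal/mol barrier above the separated molecules, in electronic energy at B3LYP-D3(BJ)/def2-SVP in the gas phase. The blind forecast of 25.0 kcal/mol for the barrier in electronic energy above the separated molecules at B3LYP-D3(BJ)/def2-SVP in the gas phase proved 12.3 kcal/mol too high. The step as a whole comes with a reaction energy that comes to -3.2 kcal/mol between the separate, relaxed molecules of the two sides, in electronic energy at B3LYP-D3(BJ)/def2-SVP in the gas phase.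

What makes up the barrier? Reshaping the partners enters next: the electronic distortion energy of partner B at B3LYP-D3(BJ)/def2-SVP in the gas phase, 23.0 kcal/mol, is smaller than that of partner A, 28.8 kcal/mol. Against that stands an electronic interaction energy of -39.0 kcal/mol between the two distorted partners at the transition state at B3LYP-D3(BJ)/def2-SVP in the gas phase. Between the frontier orbitals of the two partners, the gap from the HOMO of partner A to the LUMO of partner B, 4.7 eV, is smaller than the gap from the HOMO of partner B to the LUMO of partner A, 7.2 eV.

The geometry of the saddle point comes next. The optimised structure has C1-C3 at 1.80 Å at the transition state. The forecast of 2.05 Å for C1-C3 proved 0.25 Å too long. The carbon-oxygen contact appears as C5-O4 at 2.11 Å. The forecast of 2.40 Å for C5-O4 proved 0.29 Å too long. The new bonds end up as C1-C3 at 1.57 Å at the product end of the path and C5-O4 at 1.46 Å.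

There remains the question of where the transition state lies along the path. By bond order is meant the Wiberg bond order in the IAO basis, by charge the IAO charge. The two new bonds appear as C1-C3 with a bond order of 0.64 at the transition state and C5-O4 with a bond order of 0.31. Within the ring of partner A there stand C7-C9 with a bond order of 1.47, C1-C7 with a bond order of 1.12 and C9-C5 with a bond order of 1.30. The carbonyl of partner B appears as C3-O4 with a bond order of 1.33. Charge has moved as well: partner A has given up 0.36 e of charge at the transition state, and partner B has taken up 0.36 e of charge at the transition state. Of the stretching of the two forming bonds in the imaginary mode, C1-C3 makes up 52%. C1-C3 stands at 68% of its change in bond order at the transition state, and C5-O4 stands at 35% of its change in bond order. On average the two forming bonds stand at 51% of their change in bond order. The blind forecast that the transition state would be central holds: the transition state is central.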